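The forecaster had the drawn structures of two small molecules, the list of bonds that change, the level and the medium. It had no energy, no length and no bond order from the calculation. Partner A is `[CH:5]#[N+:7][S-:9]`, which bears C5, N7 and S9, and partner B is `[CH:2]#[C:3]OC`, which bears C2 and C3. In partner A, C5 carries a hydrogen and a triple bond to N7, and N7 carries S9. In partner B, C3 carries the methoxy group and C2 is the end carbon with its hydrogen. The product is a five-membered ring with the methoxy group on it. Two bonds form in this step, C5-C2 and S9-C3. The drawings leave open how far apart these atoms stand at the top of the climb, how much bond exists there and how high the climb is.

The forecaster reasoned that sulfur, being a large atom, would make its partial bond over a greater distance than two small carbon atoms would. It expected the two forming bonds to differ in length for that reason. It expected S9-C3 to span the wider gap and C5-C2 the narrower one. The forecaster judged partner A to be highly reactive and short-lived. It thought the methoxy group would activate the triple bond of partner B. It expected the finished ring to gain stabilisation on arrival. The forecaster concluded that the step should be strongly exergonic and that the transition state should come early on the path, with both forming bonds still long. The forecaster thought the electronic part of the barrier should be low for a well-matched pair. It reasoned that organising the two partners into a cyclic arrangement would add some cost in free energy. It guessed one definite figure for the barrier above the complex of the two partners.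

That is as far as the structures go. The calculation takes the same questions one at a time, with the geometry ahead of the energy. The crossing point itself comes with a single imaginary frequency of 387i cm-1. Along the path the bonds change in one stage.

Next come the two new contacts, each read in the finished ring and at the crossing point. The finished ring has C5-C2 at 1.43 Å at the product end of the path, and the optimised saddle point has C5-C2 at 2.33 Å at the transition state. As to the carbon-carbon contact, the forecast of 2.25 Å for C5-C2 was 0.08 Å too short, which counts as a hit. At the other end of the new ring the same two points of the path give S9-C3 at 1.74 Å at the product end of the path and S9-C3 at 2.82 Å at the transition state. The forecast of 2.45 Å for S9-C3 was 0.37 Å too short.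

A second gauge comes in here. By bond order is meant the Wiberg bond order in the IAO basis, by charge the IAO charge, at B3LYP-D3(BJ)/def2-SVP. The two new contacts at the saddle point carry C5-C2 with a bond order of 0.22 at the transition state and S9-C3 with a bond order of 0.18. The two triple bonds of the drawn molecules show C5-N7 with a bond order of 2.28 and C2-C3 with a bond order of 2.53. Counted as progress, C5-C2 has covered 17% of the way to its product bond order, and S9-C3 has covered 16% of the way to its product bond order. On average the two forming bonds stand at 16% of their change in bond order, and at the transition state, C5-C2 and S9-C3 are about equally far along. Concerning the look of the transition state, the blind forecast that the transition state would be early holds: this is an early transition state.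

The energy comes next, and with it the terms in which it is counted. What follows is free energy (low modes after Grimme, 1 atm) at ωB97M-V/def2-TZVP on geometries from B3LYP-D3(BJ)/def2-SVP in the gas phase wherever nothing else is named, with each barrier counted from the complex of the two partners. The orbitals open this part. For the dipole end of the pairing the calculation places the HOMO of partner A at -6.3 eV at B3LYP-D3(BJ)/def2-SVP and the LUMO of partner A at -0.7 eV at B3LYP-D3(BJ)/def2-SVP. The other molecule has the HOMO of partner B at -6.6 eV at B3LYP-D3(BJ)/def2-SVP and the LUMO of partner B at 1.3 eV at B3LYP-D3(BJ)/def2-SVP. Pairing them across, the gap from the HOMO of partner A to the LUMO of partner B at B3LYP-D3(BJ)/def2-SVP, 7.6 eV, is larger than the gap from the HOMO of partner B to the LUMO of partner A at B3LYP-D3(BJ)/def2-SVP, 6.0 eV.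

Then there is the price of getting each molecule into shape for the crossing. The electronic distortion energy of partner B at B3LYP-D3(BJ)/def2-SVP in the gas phase, 7.2 kcal/mol, is smaller than that of partner A, 10.7 kcal/mol. Against those costs stands the attraction between the two once they are in that shape. The 10.7 kcal/mol of electronic energy to distort partner A, the 7.2 kcal/mol of electronic energy to distort partner B and the electronic interaction energy of -10.2 kcal/mol between them add up to the barrier of 7.7 kcal/mol in electronic energy above the separated molecules at B3LYP-D3(BJ)/def2-SVP in the gas phase.

Now the two ends of the path. The step as a whole has a reaction energy in free energy (low modes after Grimme, 1 atm) between the minima at the two ends of the path at ωB97M-V/def2-TZVP//B3LYP-D3(BJ)/def2-SVP in the gas phase that comes to -82.6 kcal/mol. The last number is the climb itself. For this step the calculation arrives at a barrier in free energy (low modes after Grimme, 1 atm) above the complex of the two partners at ωB97M-V/def2-TZVP//B3LYP-D3(BJ)/def2-SVP in the gas phase that comes to 18.2 kcal/mol. The blind forecast of 16.0 kcal/mol for the barrier in free energy (low modes after Grimme, 1 atm) above the complex of the two partners at ωB97M-V/def2-TZVP//B3LYP-D3(BJ)/def2-SVP in the gas phase was 2.2 kcal/mol too low.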